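`c1cc([C@@H:4]([O:2][CH:3]=[CH2:9])[CH:8]=[CH2:1])ccn1`

A: One group differs between the two structures: C4 carries a 4-pyridyl group in `[CH2:9]=[CH:3][O:2][C@@H:4]([CH:8]=[CH2:1])c1ccncc1` and a methylcarbamoyl group in `[CH2:9]=[CH:3][O:2][C@@H:4]([CH:8]=[CH2:1])C(=O)NC`. The vinyl group on O2 and the vinyl group on C4 are common to both.

B: Which bonds change in the step?

A: C9-C1 forms and O2-C4 breaks. C3-O2 rises to a double bond, and C4-C8 rises to a double bond as well. C9-C3 and C8-C1 drop to single bonds.

B: Where does the varied group stand relative to those bonds?

A: On a reacting atom. C4 is one end of the breaking bond O2-C4, and the other end of C4-C8.

B: What does a change on that atom do to the barrier, then? And which bonds look different at the transition state?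

A: Energies come in here. Barriers are counted from the reactant at its lowest located minimum; unless something else is named they are given in electronic energy, in the gas phase, at ωB97M-V/def2-TZVP//B3LYP-D3(BJ)/def2-SVP. From the 4-pyridyl member to the methylcarbamoyl member the barrier in electronic energy above the reactant at its lowest located minimum at ωB97M-V/def2-TZVP//B3LYP-D3(BJ)/def2-SVP in the gas phase goes up by 1.2 kcal/mol, from 32.1 kcal/mol to 33.3 kcal/mol.

B: Now the two transition states.

A: In the 4-pyridyl member the six reacting atoms form a chair. In the methylcarbamoyl member they form a chair, with the amide carbonyl group s-cis to the forming C4-C8 double bond.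

B: Begin at the atom with the group. How long is O2-C4 in each?

A: O2-C4 at the transition state of the methylcarbamoyl member, 1.89 Å, is shorter than that bond at the transition state of the 4-pyridyl member, 1.94 Å.

B: And the new bond, C9-C1, at the other side of the ring?

A: The calculation has lengths of 2.43 Å for C9-C1 and 1.94 Å for O2-C4 at the transition state of the 4-pyridyl member, alongside lengths of 2.45 Å for C9-C1 and 1.89 Å for O2-C4 at the transition state of the methylcarbamoyl member.

B: Distances are one thing. What about progress along each bond?

A: For progress, a definition: by bond order is meant the Wiberg bond order in the IAO basis, at B3LYP-D3(BJ)/def2-SVP. At the transition state of the 4-pyridyl member, C9-C1 is less advanced than O2-C4, and at the transition state of the methylcarbamoyl member, C9-C1 is less advanced than O2-C4.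

B: How do the two members stand against each other on those shares?

A: Side by side, the two members are about the same in the C9-C1 distance, the share of its change in bond order that C9-C1 has made and the share of its change in bond order that O2-C4 has made, all at the transition state.

B: Where does the step end for each, once the aldehyde has formed?

A: At the product, the reaction energy in electronic energy between the separate, relaxed molecules of the two sides at ωB97M-V/def2-TZVP//B3LYP-D3(BJ)/def2-SVP in the gas phase for the 4-pyridyl member, -18.0 kcal/mol, and that for the methylcarbamoyl member, -18.2 kcal/mol, are about the same.

B: And the barriers from the method that produced the geometries?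

A: There, the barrier in electronic energy above the reactant at its lowest located minimum at B3LYP-D3(BJ)/def2-SVP in the gas phase for the methylcarbamoyl member, 26.9 kcal/mol, is higher than that for the 4-pyridyl member, 25.8 kcal/mol.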